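Look at what sits on the reacting atoms, and start with the cyclopropyl member as drawn: `c1ccc([C:1]#[N+:4][S-:9])cc1.C[C:3](C1CC1)=[CH2:6]>>C[C@:3]1(C2CC2)[S:9][N:4]=[C:1](c2ccccc2)[CH2:6]1`. On one side you have `[S-:9][N+:4]#[C:1]c1ccccc1`, where C1 carries the phenyl ring and is joined to N4, and N4 is joined to S9 at the end of the chain. On the other side you have `[CH2:6]=[C:3](C)C1CC1`, an alkene whose C6 is a bare methylene end and whose C3 carries a methyl group and a cyclopropyl group.

Which bonds change? Two bonds form, C1-C6 and S9-C3, one at each end of that chain. C6-C3 drops to a single bond, and C1-N4 drops from a triple to a double bond. The product, `C[C@@]1(C2CC2)CC(c2ccccc2)=NS1`, holds a five-membered ring with one sulfur, one nitrogen and three carbons.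

All six members share this frame: the same partner with its phenyl ring, a methyl group on C3, a bare C6. What differs? One group, and it stands directly on C3, the atom that receives S9.

You can sort the six by the atom bonded to C3. In three members it is a saturated carbon: the cyclopropyl member, where that carbon belongs to a three-membered ring; the methoxymethyl member, `[CH2:6]=[C:3](C)COC`, where it carries an oxygen; and the cyanomethyl member, `[CH2:6]=[C:3](C)CC#N`, where it carries the cyano group. In two members it is a carbon of a five-membered ring: the 2-furyl member, `[CH2:6]=[C:3](C)c1ccco1`, with a ring oxygen beside it, and the oxazol-2-yl member, `[CH2:6]=[C:3](C)c1ncco1`, with a ring oxygen and a ring nitrogen beside it. In the ethoxy member, `[CH2:6]=[C:3](C)OCC`, an oxygen sits on C3 itself.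

What is open, then? How high is the barrier for each group, and which other quantity changes from member to member along with it?

One convention for the numbers: unless the sentence names something else, read every energy as electronic energy at ωB97M-V/def2-TZVP on geometries from B3LYP-D3(BJ)/def2-SVP in the gas phase and every barrier as measured from the separated molecules. Begin with two of the saturated carbons. In the calculation, the barrier in electronic energy above the separated molecules at ωB97M-V/def2-TZVP//B3LYP-D3(BJ)/def2-SVP in the gas phase for the cyclopropyl member, 10.5 kcal/mol, and that for the methoxymethyl member, 10.4 kcal/mol, are about the same. Now the two five-membered rings: here the calculation has it that the barrier in electronic energy above the separated molecules at ωB97M-V/def2-TZVP//B3LYP-D3(BJ)/def2-SVP in the gas phase for the 2-furyl member, 11.3 kcal/mol, is higher than that for the oxazol-2-yl member, 9.5 kcal/mol. And the oxygen on C3, beside the remaining saturated carbon? As computed, the barrier in electronic energy above the separated molecules at ωB97M-V/def2-TZVP//B3LYP-D3(BJ)/def2-SVP in the gas phase for the cyanomethyl member, 10.4 kcal/mol, is lower than that for the ethoxy member, 13.1 kcal/mol. Across the six you are looking at a range of 3.6 kcal/mol between the lowest and the highest value of the barrier in electronic energy above the separated molecules at ωB97M-V/def2-TZVP//B3LYP-D3(BJ)/def2-SVP in the gas phase in the series.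

Ask next about the step as a whole, from the separate molecules to the ring. The calculation ranks the members, in rising order of the reaction energy in electronic energy between the separate, relaxed molecules of the two sides at ωB97M-V/def2-TZVP//B3LYP-D3(BJ)/def2-SVP in the gas phase: the methoxymethyl member, -53.2 kcal/mol; the cyanomethyl member, -52.1 kcal/mol, and the cyclopropyl member, -52.0 kcal/mol, about the same; the ethoxy member, -48.5 kcal/mol, and the oxazol-2-yl member, -48.3 kcal/mol, and the 2-furyl member, -47.7 kcal/mol, about the same.

Now step onto the saddle point itself. What state are the new bonds in there? By bond order is meant the Wiberg bond order in the IAO basis, by charge the IAO charge, at B3LYP-D3(BJ)/def2-SVP. For the position on the path, the transition state is early in all six members.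

Watch S9-C3, the new bond at the atom carrying the varied group. How long is it in each optimised structure? You get, in rising order of the length of S9-C3 at the transition state: the cyanomethyl member, 2.81 Å, and the methoxymethyl member, 2.82 Å, about the same; the cyclopropyl member, 2.90 Å, and the oxazol-2-yl member, 2.92 Å, about the same; the 2-furyl member, 3.01 Å; the ethoxy member, 3.06 Å.

Does this distance go along with the barrier?

Among the six members, in every pair that differs in both, the lower barrier in electronic energy above the separated molecules at ωB97M-V/def2-TZVP//B3LYP-D3(BJ)/def2-SVP in the gas phase goes with the shorter S9-C3 distance at the transition state.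

Next comes the charge on S9. Look at the three members with a saturated carbon on C3: they carry a charge of -0.02 e on S9 at the transition state of the cyclopropyl member, a charge of 0.01 e on S9 at the transition state of the methoxymethyl member and a charge of 0.00 e on S9 at the transition state of the cyanomethyl member. The two five-membered rings give a charge of -0.01 e on S9 at the transition state of the 2-furyl member and a charge of 0.03 e on S9 at the transition state of the oxazol-2-yl member. The oxygen on C3 gives a charge of -0.07 e on S9 at the transition state of the ethoxy member.

Does the charge on S9 go along with the barrier?

Among the six members, in every pair that differs in both, the lower barrier in electronic energy above the separated molecules at ωB97M-V/def2-TZVP//B3LYP-D3(BJ)/def2-SVP in the gas phase goes with the more positive charge on S9 at the transition state.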